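`COC[c:1]1[n:9][s:6][c:5](=O)[o:4]1`

"What happens to the barrier for losing carbon dioxide from this ring when I change the group on C1?"

Start with the one position that varies, the group on C1, and the ten groups tried there: methoxymethyl, 2-chlorophenyl, cyclopropyl, 2-furyl, tert-butyl, 4-pyridyl, 4-methoxyphenyl, methyl, ethyl and 2-pyridyl. Everything else in the molecule stays the same.

Take the methoxymethyl member as the model: `COC[c:1]1[n:9][s:6][c:5](=O)[o:4]1>>COC[C:1]#[N+:9][S-:6].O=[C:5]=[O:4]`. The reactant is a five-membered ring of C1, N9, S6, C5 and O4, with a second oxygen double-bonded to C5. Two bonds of that ring break, C1-O4 and S6-C5. The ring opens in two places and falls into two molecules. One is carbon dioxide, made of C5, O4 and the oxygen on C5. The other keeps C1, N9 and S6 in a chain, drawn with a triple bond between C1 and N9, a formal plus charge on N9 and a formal minus charge on S6.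

Where does the variation sit relative to these atoms? The group hangs on C1, an end of C1-O4, one of the two bonds that break. C1 is bonded to neither S6 nor C5.

As drawn, the members fall into three groups. Methyl, ethyl, tert-butyl and methoxymethyl join C1 through an open-chain carbon, and the methoxymethyl group has its oxygen on the carbon bonded to C1. Cyclopropyl joins C1 through a carbon of a three-membered ring. The other five join C1 through a carbon of a five- or six-membered ring. In the 2-chlorophenyl member, `O=[c:5]1[o:4][c:1](-c2ccccc2Cl)[n:9][s:6]1`, chlorine stands on the ring carbon next to the one bonded to C1. In the 2-pyridyl member, `O=c1oc(-c2ccccn2)ns1`, and the 2-furyl member, `O=c1oc(-c2ccco2)ns1`, the ring's nitrogen or oxygen stands right beside that carbon. In the 4-pyridyl member, `O=c1oc(-c2ccncc2)ns1`, the ring nitrogen stands opposite it, and in the 4-methoxyphenyl member, `COc1ccc(-c2nsc(=O)o2)cc1`, the methoxy group does.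

That gives us two questions. How high is the barrier in each member? And which other quantity changes along with it?

One convention comes before any energy: the level is ωB97M-V/def2-TZVP//B3LYP-D3(BJ)/def2-SVP in the gas phase and the energies are given in electronic energy, unless something else is named; a barrier is counted from the reactant at its lowest located minimum.

Begin with two members from different groups: the barrier in electronic energy above the reactant at its lowest located minimum at ωB97M-V/def2-TZVP//B3LYP-D3(BJ)/def2-SVP in the gas phase for the methoxymethyl member, 41.9 kcal/mol, is higher than that for the 2-chlorophenyl member, 38.3 kcal/mol. Now put an open-chain group beside a ring: the barrier in electronic energy above the reactant at its lowest located minimum at ωB97M-V/def2-TZVP//B3LYP-D3(BJ)/def2-SVP in the gas phase for the 2-pyridyl member, 41.8 kcal/mol, is higher than that for the ethyl member, 39.0 kcal/mol. Next come two more members side by side: the barrier in electronic energy above the reactant at its lowest located minimum at ωB97M-V/def2-TZVP//B3LYP-D3(BJ)/def2-SVP in the gas phase for the 4-methoxyphenyl member, 40.5 kcal/mol, and that for the methyl member, 40.1 kcal/mol, are about the same. The three-membered ring comes out with a barrier of 40.0 kcal/mol in electronic energy above the reactant at its lowest located minimum at ωB97M-V/def2-TZVP//B3LYP-D3(BJ)/def2-SVP in the gas phase for the cyclopropyl member. The group with three methyls on one carbon has a barrier of 38.3 kcal/mol in electronic energy above the reactant at its lowest located minimum at ωB97M-V/def2-TZVP//B3LYP-D3(BJ)/def2-SVP in the gas phase for the tert-butyl member. At the top, the highest barriers in electronic energy above the reactant at its lowest located minimum at ωB97M-V/def2-TZVP//B3LYP-D3(BJ)/def2-SVP in the gas phase in the series are about the same: 43.3 kcal/mol for the 2-furyl member and 43.1 kcal/mol for the 4-pyridyl member. These barriers span a range of 5.0 kcal/mol between the lowest and the highest value of the barrier in electronic energy above the reactant at its lowest located minimum at ωB97M-V/def2-TZVP//B3LYP-D3(BJ)/def2-SVP in the gas phase in the series.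

Take one candidate at a time, beginning with the energy of the whole reaction. How does it run across the members?

In rising order of the reaction energy in electronic energy between the separate, relaxed molecules of the two sides at ωB97M-V/def2-TZVP//B3LYP-D3(BJ)/def2-SVP in the gas phase: the 2-chlorophenyl member, 17.9 kcal/mol; the ethyl member, 21.6 kcal/mol, and the methyl member, 21.6 kcal/mol, and the 2-furyl member, 21.8 kcal/mol, and the 4-methoxyphenyl member, 21.8 kcal/mol, and the tert-butyl member, 21.8 kcal/mol, and the 2-pyridyl member, 22.0 kcal/mol, and the methoxymethyl member, 22.0 kcal/mol, and the 4-pyridyl member, 22.5 kcal/mol, and the cyclopropyl member, 22.5 kcal/mol, about the same.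

Now the transition state itself. How far have the two breaking bonds come there? We need a measure for that: bond orders are Wiberg bond orders in the IAO basis, at B3LYP-D3(BJ)/def2-SVP. The transition state is late in all ten members. Which of the two bonds has come further? Look at one member with an oxygen in its chain: C1-O4 has covered 73% of the way to its product bond order at the transition state of the methoxymethyl member, and S6-C5 has covered 54% of the way to its product bond order. Now a member with only carbon in its group: C1-O4 has covered 76% of the way to its product bond order at the transition state of the tert-butyl member, and S6-C5 has covered 49% of the way to its product bond order.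

That leaves one length, the distance between S6 and C5 at each transition state. The optimised structures have S6-C5 at 2.26 Å at the transition state of the methoxymethyl member, S6-C5 at 2.17 Å at the transition state of the 2-chlorophenyl member and S6-C5 at 2.17 Å at the transition state of the cyclopropyl member. Then come S6-C5 at 2.22 Å at the transition state of the 2-furyl member, S6-C5 at 2.18 Å at the transition state of the tert-butyl member and S6-C5 at 2.24 Å at the transition state of the 4-pyridyl member. The calculation also has S6-C5 at 2.17 Å at the transition state of the 4-methoxyphenyl member and S6-C5 at 2.22 Å at the transition state of the methyl member. Then there are S6-C5 at 2.20 Å at the transition state of the ethyl member and S6-C5 at 2.19 Å at the transition state of the 2-pyridyl member.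

Does the S6-C5 distance at the transition state go along with the barrier here?

Among the ten members, in eighteen of the nineteen pairs that differ in both, the lower barrier in electronic energy above the reactant at its lowest located minimum at ωB97M-V/def2-TZVP//B3LYP-D3(BJ)/def2-SVP in the gas phase goes with the shorter S6-C5 distance at the transition state, in the other one with the longer; in seventeen further pairs the barrier differs though that distance does not.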